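Let us put on the board what the forecaster could see, and what it could not. It had the two drawn molecules, the product, the list of bonds that change, and the question asked. It had no length, no energy, no bond order from any calculation. We start from the same drawings: partner A is `[O-:3][N+:6]#[C:8]C1CC1`, which bears O3, N6 and C8, and partner B is `[CH2:5]=[C:1](Cl)C=O`, which bears C1 and C5. The whole step is `C1CC1[C:8]#[N+:6][O-:3].O=C[C:1](Cl)=[CH2:5]>>O=C[C@@:1]1(Cl)[C:8](C2CC2)=[N:6][O:3][CH2:5]1`.

We read the drawings. In `C1CC1[C:8]#[N+:6][O-:3]` the three atoms C8, N6 and O3 stand in a row; C8 carries a cyclopropyl group, N6 a formal positive charge and O3 a formal negative one. In `O=C[C:1](Cl)=[CH2:5]` the carbon C1 carries both the chlorine and the formyl group, and C5 is a plain methylene end. In the product, `O=C[C@@:1]1(Cl)[C:8](C2CC2)=[N:6][O:3][CH2:5]1`, C8 is joined to C1 and O3 to C5. So C8-C1 forms and O3-C5 forms, and a ring of five atoms is drawn in the product. The path we discuss is the one with the formyl group s-cis to the reacting double bond.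

Now the forecast. The forecaster reasoned, mistakenly, that both substituents on C1 would make that carbon the electron-poor end of the double bond, when in fact the formyl group makes C5 the electrophilic end. It mistook C8 for the nucleophilic end of the three-atom unit, which in a nitrile oxide is the oxygen, and so thought C8 should reach for C1 with some eagerness. The forecaster judged that the cyclopropyl group would help a little as a donor. It also expected the load of groups already on C1 to keep the carbon-carbon contact from closing in tightly. The oxygen, really the more nucleophilic end, was wrongly thought to be the weaker nucleophile, so its contact with the open methylene end was expected to stay the longer of the two. The forecaster argued that the two molecules should suit each other electronically, so the saddle point would come early. For the barrier, the forecaster reasoned that the double substitution at C1 and the entropy lost in joining two molecules would push the free energy up to a middling value.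

So much for the drawings; we turn to the optimised saddle point, where the reacting atoms form a ring of five atoms. It carries a single imaginary frequency of 437i cm-1, and the path runs in one stage. We take the carbon-carbon contact to begin with: the geometry has C8-C1 at 2.26 Å at the transition state, on its way to C8-C1 at 1.51 Å at the product end of the path. The blind forecast of 2.18 Å for C8-C1 at the transition state came out 0.08 Å too short, which counts as a hit. The oxygen contact is next, and here we find O3-C5 at 2.08 Å, against O3-C5 at 1.44 Å at the product end of the path. On this distance, the blind forecast of 2.40 Å for O3-C5 at the transition state came out 0.32 Å too long.

How far have the bonds come? A word on definitions: charges are IAO charges and bond orders are Wiberg bond orders in the IAO basis, at B3LYP-D3(BJ)/def2-SVP. With these, C8-C1 stands at 26% of its change in bond order at the transition state, and O3-C5 stands at 34% of its change in bond order. Within the old frameworks we read a bond order of 1.51 for C1-C5 and a bond order of 2.12 for C8-N6. Across both new bonds, on average the two forming bonds stand at 30% of their change in bond order. As to where the saddle point lies along the path, the blind forecast that the transition state would be early holds: the saddle point is early.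

Which way does charge flow? The frontier orbitals give a hint, because the gap from the HOMO of partner B to the LUMO of partner A at B3LYP-D3(BJ)/def2-SVP, 8.0 eV, is larger than the gap from the HOMO of partner A to the LUMO of partner B at B3LYP-D3(BJ)/def2-SVP, 4.2 eV. At the saddle point partner A has given up 0.09 e of charge at the transition state. On the oxygen itself the calculation has -0.38 e on O3 at the reactant end of the path and -0.30 e on O3 at the transition state.

Only now do we need energies, and we fix the convention: the level is PBE0-D3(BJ)/def2-TZVP//B3LYP-D3(BJ)/def2-SVP in the gas phase and the energies are given in free energy (harmonic, 1 M), unless something else is named; a barrier is counted from the complex of the two partners. The ring closure comes with a reaction energy of -32.5 kcal/mol in free energy (harmonic, 1 M) between the minima at the two ends of the path at PBE0-D3(BJ)/def2-TZVP//B3LYP-D3(BJ)/def2-SVP in the gas phase. A look at the medium: going from the gas phase to the SMD (solvation model based on density) continuum model of acetonitrile at B3LYP-D3(BJ)/def2-SVP, in electronic energy, raises the barrier, counted from the separated molecules, by 1.6 kcal/mol. Other functionals give us a spread to look at, among them a barrier in free energy (harmonic, 1 M) above the complex of the two partners at ωB97M-V/def2-TZVP//B3LYP-D3(BJ)/def2-SVP in the gas phase that comes to 18.5 kcal/mol. The geometry level itself yields a barrier in free energy (harmonic, 1 M) above the complex of the two partners at B3LYP-D3(BJ)/def2-SVP in the gas phase that comes to 16.9 kcal/mol. The value we keep on the board is a barrier in free energy (harmonic, 1 M) above the complex of the two partners at PBE0-D3(BJ)/def2-TZVP//B3LYP-D3(BJ)/def2-SVP in the gas phase that comes to 16.4 kcal/mol. For the climb, the blind forecast of 18.0 kcal/mol for the barrier in free energy (harmonic, 1 M) above the complex of the two partners at PBE0-D3(BJ)/def2-TZVP//B3LYP-D3(BJ)/def2-SVP in the gas phase came out 1.6 kcal/mol too high, which counts as a hit.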